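`C1CC1[N+:9](=[CH2:1])[O-:6].CC[C:4](C)=[CH2:8]`

The nitrogen N9 of one partner carries a cyclopropyl ring and stands between two atoms: the methylene carbon C1, to which it is drawn with a double bond, and the oxygen O6. N9 bears a formal positive charge and O6 a formal negative one. The other partner is an alkene. Its carbon C4 carries a methyl group and an ethyl group and no hydrogen, and its other carbon, C8, is a methylene end. The reaction as drawn is `C1CC1[N+:9](=[CH2:1])[O-:6].CC[C:4](C)=[CH2:8]>>CC[C@@:4]1(C)[O:6][N:9](C2CC2)[CH2:1][CH2:8]1`.

As drawn, from left to right, this step is a 1,3-dipolar cycloaddition of a nitrone to an alkene.

Reading the two sides against each other, two bonds form, C1-C8 and O6-C4. So the methylene end of the alkene goes to the carbon next to the nitrogen, and the substituted carbon C4 goes to the oxygen. C1-N9 drops to a single bond and C8-C4 drops to a single bond, while N9-O6 is drawn single on both sides. The cyclopropyl ring, the methyl group and the ethyl group stay where they are drawn, so N9 ends as a neutral ring nitrogen and C4 as a ring carbon bonded to O6, C8 and these two groups. The drawn product has a five-membered ring, with oxygen and nitrogen as neighbours in it. At the transition state the reacting atoms form a ring of five atoms, and this transition state is exo, with the methyl group as the reference group.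

The charges are IAO charges and the bond orders are of Wiberg's kind, in the IAO basis. Where on the way from one end to the other does the transition state lie? 48% of the stretch of the path in which the bonds change lies before the transition state. And how far have the bond changes come there? Judged by how far the bond changes have come at the transition state, 36% on average (under 40% early, over 60% late), the transition state is early; the per cent of the stretch says where it lies on the way, which is another measure. The path runs in one stage.

Now the energies. The setting, unless another is named: electronic energy, B3LYP-D3(BJ)/def2-SVP, the gas phase, with a barrier measured from the complex of the two partners. How high does the path climb to the transition state? The calculation arrives at a barrier that comes to 14.3 kcal/mol above the complex of the two partners, in electronic energy at B3LYP-D3(BJ)/def2-SVP in the gas phase. Beside it stands a barrier that comes to 17.6 kcal/mol above the complex of the two partners, in electronic energy at ωB97M-V/def2-TZVP//B3LYP-D3(BJ)/def2-SVP in the gas phase.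

The atoms to watch along the path are C1 with C8 and O6 with C4, the two pairs that are to be joined. The point at 49% of the stretch of the path in which the bonds change has an electronic energy at B3LYP-D3(BJ)/def2-SVP in the gas phase of 14.3 kcal/mol above the complex of the two partners, with 2.16 Å for C1-C8 (bond order 0.41), 2.17 Å for O6-C4 (0.30).

What lengths and bond orders do C1-C8 and O6-C4 have towards the other end of the stretch? The point at 97% of that stretch has an energy of -16.9 kcal/mol, with 1.58 Å for C1-C8 (bond order 0.96), 1.63 Å for O6-C4 (0.81). At 97% of that stretch the path is not yet at its end: the energy there lies 7.4 kcal/mol above the minimum at the product end of the path. The whole path comes to a reaction energy of -24.3 kcal/mol between the minima at the two ends of the path, in electronic energy at B3LYP-D3(BJ)/def2-SVP in the gas phase.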